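`CCCc1c([C:3](CCC)=[O:6])nnc2c(C(N)=O)cnn12.[RuH:1]<-1<-2<-3<-4<-56(<-[cH]7[c]5(C)[cH]1[c]2(C)[cH]3[c]74C)<-[NH:5](C)CC[O]6`

The organic partner here is a ketone whose carbonyl carbon C3 is bonded to a propyl group and to a fused aromatic ring system full of nitrogen, and that ring also bears a propyl group and a primary amide. You asked: how high is the barrier for it to take hydrogen from ruthenium? Here is the step, from ketone and ruthenium hydride to alcohol and ruthenium amide: `CCCc1c([C:3](CCC)=[O:6])nnc2c(C(N)=O)cnn12.[RuH:1]<-1<-2<-3<-4<-56(<-[cH]7[c]5(C)[cH]1[c]2(C)[cH]3[c]74C)<-[NH:5](C)CC[O]6>>CCCc1c([C@@H:3](CCC)[OH:6])nnc2c(C(N)=O)cnn12.[Ru:1]<-1<-2<-3<-4<-56(<-[cH]7[c]5([cH]4[c]3(C)[cH]1[c]27C)C)[N:5](CC[O]6)C`. The step is the reduction of a carbonyl group by a ruthenium hydride and the amine bound beside it. An arrow shows a ligand atom that lends electrons to the metal, and arrows from neighbouring carbons stand for one side-on hold. A neural network potential named OrbMol v2 supplied coordinates and energies. The ligands on Ru1 at the start include mesitylene and an amino alkoxide. Hydride H1 sits on Ru1, and proton H5 sits on N5 of the chelate. As the drawing has it, C3-H1 and O6-H5 form, and Ru1-H1 and N5-H5 break. At the start and at the end the two molecules lie together as one complex.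

The forecaster had the structures, the type of step, the method and a remark on the start, and no number. The forecaster judged the hydride H1 to be held by an electron-rich metal, with the alkoxide oxygen pushing further electron density onto ruthenium. It reasoned that the acidic proton H5 was already hydrogen-bonded to O6 in the first minimum, which left the ketone pre-organised and polarised. It judged C3 unusually electrophilic, carrying a fused nitrogen-rich ring with an electron-withdrawing amide and a lone propyl donor, and it expected the aromatic ring to gain a stacking contact with mesitylene despite some crowding from the neighbouring propyl. It expected a concerted, asynchronous, outer-sphere step with the hydride leading and the proton following, perhaps with almost no separate intermediate. Counting from a bound complex, it reasoned that the barrier would be small, and the activated ketone argued to it for an early saddle point, with Ru1-H1 stretched only modestly and C3-H1 still long. For the overall energy it weighed the lost carbonyl pi bond against the new bonds to hydrogen, added a metal amide stabilised by donation from nitrogen and an alcohol able to stay hydrogen-bonded, and judged the step mildly downhill.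

Now the calculation. OrbMol v2 was fitted to ωB97M-V/def2-TZVPD; a small network taught at that level on similar steps corrected the electronic energies. The electronic energies contain no zero-point energy, and a hydrogen moves in this step. Counting starts at the first minimum, in gas-phase electronic energy. The answer to your question is a saddle point 8.5 kcal/mol above the start. The start is one located arrangement of the partners, in one conformer, which need not be the lowest. The end lies 3.9 kcal/mol below the start. The way back comes to 12.4 kcal/mol for the reverse step. The remaining steps of the cycle were not computed. The aromatic ring on C3 faces the ring ligand of Ru1, and the opposite arrangement was not computed.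

Ru1-H1 is 1.71 Å at the saddle, and C3-H1 measures 1.46 Å in the transition structure. N5-H5 is 1.03 Å at the saddle, and at the transition state O6-H5 stands at 1.77 Å. At this saddle point the hydride is the atom that moves, and the proton stays on nitrogen. At the saddle point O6-C3 reads 1.26 Å, and Ru1-N5 is 2.16 Å at the saddle. At the transition state the angle Ru1-H1-C3 comes to 158°, and at the saddle point the angle N5-H5-O6 comes to 159°. No bond lengths are given for the start and the end, as too few were checked. A stop on the way, at an ion pair in which only the hydride has moved, is not ruled out by this method, and it would mean a second saddle point.

Now compare the forecast with these results. On the barrier the forecaster gave 7.0 kcal/mol, which is 1.5 kcal/mol too low. On the end minus the start the forecaster gave -3.0 kcal/mol, which is 0.9 kcal/mol too high. On C3-H1 at the transition state the forecaster said 1.52 Å, which is 0.06 Å too long. For Ru1-H1 in the transition state the guess, 1.71 Å, equals what was computed.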